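`[CH2:8]=[N+:7]=[N-:5].CCC[C:2]1=[CH:3]CCC1`

Two bonds have to be made, C8-C2 and N5-C3, and none has to be broken outright. The reaction as drawn is `[CH2:8]=[N+:7]=[N-:5].CCC[C:2]1=[CH:3]CCC1>>CCC[C@@:2]12CCC[C@@H:3]1[N:5]=[N:7][CH2:8]2`. C2-C3 drops to a single bond, and C8-N7 drops to a single bond. As drawn, from left to right, this step is a 1,3-dipolar cycloaddition of a diazo compound to an alkene.

The three-atom partner runs from the methylene carbon C8 through N7, with its positive formal charge, to N5, with its negative one. The other partner is a ring of five carbons holding a double bond between C2 and C3. C2 bears a propyl chain and no hydrogen; C3 bears one hydrogen. In the drawn product C8 is bonded to C2 and N5 to C3, so a new ring of five atoms, C2, C3, N5, N7 and C8, shares the C2-C3 bond with the old ring. C2 then has four carbon neighbours: the propyl chain, a ring methylene, C3 and C8. C3 has a ring methylene, C2, N5 and its hydrogen as neighbours. The two formal charges are gone in the drawn product.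

Three things are open: where the transition state lies on the stretch in which the bonds change, how high it stands, and how much of their change in bond order the two forming bonds have made there. The level is B3LYP-D3(BJ)/def2-SVP in the gas phase, the energies are given in electronic energy and a barrier is counted from the complex of the two partners, unless something else is named. By bond order is meant the Wiberg bond order in the IAO basis, by charge the IAO charge.

Where does the transition state lie? The transition state is reached at 36% of the stretch of the path in which the bonds change. The atoms to look at there are C8 and C2, and N5 and C3. Once 36% of the stretch of the path in which the bonds change lies behind, the electronic energy at B3LYP-D3(BJ)/def2-SVP in the gas phase has come to 19.2 kcal/mol above the complex of the two partners; C8-C2 measures 2.25 Å (bond order 0.34), N5-C3 measures 2.29 Å (0.29).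

How high is the barrier? The calculation finds a barrier that comes to 19.2 kcal/mol in electronic energy above the complex of the two partners at B3LYP-D3(BJ)/def2-SVP in the gas phase. Beside it stands a barrier that comes to 21.9 kcal/mol in electronic energy above the complex of the two partners at ωB97M-V/def2-TZVP//B3LYP-D3(BJ)/def2-SVP in the gas phase.

How much of their change in bond order have C8-C2 and N5-C3 made at the transition state? The two forming bonds have made 32% of their change in bond order at the transition state, on average: by that measure (under 40% early, over 60% late) it is early; where it lies on the way, in per cent of the stretch, is another measure. The path runs in one stage.

Then come the same atoms, C8 with C2 and N5 with C3, beyond the transition state. Once 75% of the stretch of the path in which the bonds change lies behind, the electronic energy at B3LYP-D3(BJ)/def2-SVP in the gas phase has come to 1.6 kcal/mol below the complex of the two partners; C8-C2 measures 1.79 Å (bond order 0.84), N5-C3 measures 1.94 Å (0.72). At 75% of that stretch the path is not yet at its end: the energy there lies 27.0 kcal/mol above the minimum at the product end of the path. The step as a whole carries a reaction energy of -28.6 kcal/mol in electronic energy between the minima at the two ends of the path at B3LYP-D3(BJ)/def2-SVP in the gas phase.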